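`O=[C:1]=[C:4](F)F.Cl[C:5]#[CH:3]`

Notes to self on this step, working from the drawing. Two fluorines sit on C4, and C4 is double bonded to C1, which also carries the oxygen. On the other partner, C5 carries a chlorine and C3 carries a hydrogen. The reaction as drawn: `O=[C:1]=[C:4](F)F.Cl[C:5]#[CH:3]>>O=[C:1]1[C:4](F)(F)[C:5](Cl)=[CH:3]1`. As drawn, from left to right, this step is a [2+2] cycloaddition of a ketene with an alkyne to a cyclobutenone. Two bonds form, C4-C5 and C1-C3. The drawn product has a four-membered ring.

What height of barrier should the structures suggest? The forecaster reasoned that the two fluorines would make C1 more electrophilic and bring the barrier down. It expected an alkyne to be a poorer nucleophile than an alkene. The forecaster judged the chlorine to be weakly deactivating overall, so the barrier should end up above that of an electron-rich alkene partner. For the overall energy change, the forecaster reasoned that trading a pi bond of each partner for two new sigma bonds would be strongly exothermic. The four-membered ring should give back part of that gain. The geminal fluorines on the new saturated carbon should add some stabilization.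

Now to the calculation. Unless something else is named, an energy here is an electronic energy at ωB97M-V/def2-TZVP on geometries from B3LYP-D3(BJ)/def2-SVP in the gas phase, and a barrier is counted from the separated molecules. The saddle point comes out with a 10.9 kcal/mol barrier in electronic energy above the separated molecules at ωB97M-V/def2-TZVP//B3LYP-D3(BJ)/def2-SVP in the gas phase. The blind forecast of 25.0 kcal/mol for the barrier in electronic energy above the separated molecules at ωB97M-V/def2-TZVP//B3LYP-D3(BJ)/def2-SVP in the gas phase was 14.1 kcal/mol too high.

Next, walk the same saddle point through the kinds of energy. First stop is an 11.2 kcal/mol barrier in electronic energy with zero-point energy above the separated molecules at ωB97M-V/def2-TZVP//B3LYP-D3(BJ)/def2-SVP in the gas phase. Then comes a 10.6 kcal/mol barrier in enthalpy above the separated molecules at ωB97M-V/def2-TZVP//B3LYP-D3(BJ)/def2-SVP in the gas phase. Free energy opens with a 21.1 kcal/mol barrier in free energy (harmonic, 1 atm) above the separated molecules at ωB97M-V/def2-TZVP//B3LYP-D3(BJ)/def2-SVP in the gas phase. Treating the low modes after Grimme gives a 21.8 kcal/mol barrier in free energy (low modes after Grimme, 1 atm) above the separated molecules at ωB97M-V/def2-TZVP//B3LYP-D3(BJ)/def2-SVP in the gas phase. A standard state is the reference to which a free energy is tied, and for dissolved molecules that reference is a fixed molarity in place of a fixed gas pressure. On that reference the harmonic treatment gives a 19.2 kcal/mol barrier in free energy (harmonic, 1 M) above the separated molecules at ωB97M-V/def2-TZVP//B3LYP-D3(BJ)/def2-SVP in the gas phase. The Grimme treatment gives a 19.9 kcal/mol barrier in free energy (low modes after Grimme, 1 M) above the separated molecules at ωB97M-V/def2-TZVP//B3LYP-D3(BJ)/def2-SVP in the gas phase.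

Now the level of theory, back on bare electronic energy. With the saddle point and the minima on both sides kept as optimised at B3LYP-D3(BJ)/def2-SVP, the barrier in electronic energy above the separated molecules in the gas phase comes to 5.3 kcal/mol at B3LYP-D3(BJ)/def2-SVP, 7.8 kcal/mol at M06-2X/6-31G(d), 10.5 kcal/mol at ωB97X-D/6-311+G(d,p), 11.4 kcal/mol at ωB97X-D/def2-TZVP and 10.9 kcal/mol at ωB97M-V/def2-TZVP. Written as shifts, going from B3LYP-D3(BJ)/def2-SVP to M06-2X/6-31G(d)//B3LYP-D3(BJ)/def2-SVP, in electronic energy in the gas phase, raises the barrier, counted from the separated molecules, by 2.5 kcal/mol. Next, going from B3LYP-D3(BJ)/def2-SVP to ωB97X-D/6-311+G(d,p)//B3LYP-D3(BJ)/def2-SVP, in electronic energy in the gas phase, raises the barrier, counted from the separated molecules, by 5.2 kcal/mol. Likewise, going from B3LYP-D3(BJ)/def2-SVP to ωB97X-D/def2-TZVP//B3LYP-D3(BJ)/def2-SVP, in electronic energy in the gas phase, raises the barrier, counted from the separated molecules, by 6.1 kcal/mol.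

Last, where the step leads. The path ends on a reaction energy in electronic energy between the minima at the two ends of the path at ωB97M-V/def2-TZVP//B3LYP-D3(BJ)/def2-SVP in the gas phase that comes to -75.7 kcal/mol. The geometry's own level gives a reaction energy in electronic energy between the minima at the two ends of the path at B3LYP-D3(BJ)/def2-SVP in the gas phase that comes to -74.4 kcal/mol. The step also has a reaction energy in electronic energy between the separate, relaxed molecules of the two sides at ωB97M-V/def2-TZVP//B3LYP-D3(BJ)/def2-SVP in the gas phase that comes to -78.0 kcal/mol. On the overall energy change, the blind forecast of -36.0 kcal/mol for the reaction energy in electronic energy between the separate, relaxed molecules of the two sides at ωB97M-V/def2-TZVP//B3LYP-D3(BJ)/def2-SVP in the gas phase was 42.0 kcal/mol too high.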